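`CC/[CH:1]=[CH:5]/[CH:6]=[CH2:2].O=C[C:4](Cl)=[CH2:3]`

Six atoms make up the ring in which the bonds change: C1, C5, C6, C2, C3 and C4. The reaction as drawn is `CC/[CH:1]=[CH:5]/[CH:6]=[CH2:2].O=C[C:4](Cl)=[CH2:3]>>CC[C@H:1]1[CH:5]=[CH:6][CH2:2][CH2:3][C@@:4]1(Cl)C=O`. As drawn, from left to right, this step is a Diels-Alder reaction. C1 carries the ethyl group, and C2 is the methylene end of the same chain. C3 is the methylene end of the partner, and C4 carries the chlorine and the formyl group. Two bonds form in the same step, C2-C3 and C1-C4. C6-C5 rises to a double bond. C2-C6 drops to a single bond, C5-C1 drops to a single bond, and C3-C4 drops to a single bond. The transition state of this step is endo, with the carbonyl of the formyl group s-cis to the reacting C3-C4 double bond.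

The barrier of one saddle point can be quoted as several numbers, all of them correct. How high is it in each kind of energy? What does each level of theory make of it on unchanged geometries? How far does a continuum medium move it? And where does the step lead?

A convention comes first: unless something else is named, barriers are counted from the separated molecules and given in electronic energy, in the gas phase, at ωB97M-V/def2-TZVP//B3LYP-D3(BJ)/def2-SVP. The calculation gives the step a 13.6 kcal/mol barrier in electronic energy above the separated molecules at ωB97M-V/def2-TZVP//B3LYP-D3(BJ)/def2-SVP in the gas phase.

Now the kinds of energy, one at a time. Zero-point energy is the vibrational energy that a molecule keeps even in its lowest vibrational state. With that term the step carries a 15.6 kcal/mol barrier in electronic energy with zero-point energy above the separated molecules at ωB97M-V/def2-TZVP//B3LYP-D3(BJ)/def2-SVP in the gas phase. Enthalpy comes next, as a 14.9 kcal/mol barrier in enthalpy above the separated molecules at ωB97M-V/def2-TZVP//B3LYP-D3(BJ)/def2-SVP in the gas phase. The harmonic treatment of free energy yields a 28.6 kcal/mol barrier in free energy (harmonic, 1 atm) above the separated molecules at ωB97M-V/def2-TZVP//B3LYP-D3(BJ)/def2-SVP in the gas phase. Treating the low modes after Grimme yields a 29.4 kcal/mol barrier in free energy (low modes after Grimme, 1 atm) above the separated molecules at ωB97M-V/def2-TZVP//B3LYP-D3(BJ)/def2-SVP in the gas phase. A change of standard state brings a 26.7 kcal/mol barrier in free energy (harmonic, 1 M) above the separated molecules at ωB97M-V/def2-TZVP//B3LYP-D3(BJ)/def2-SVP in the gas phase in the harmonic treatment. With the low modes after Grimme and that same standard state, the calculation arrives at a 27.5 kcal/mol barrier in free energy (low modes after Grimme, 1 M) above the separated molecules at ωB97M-V/def2-TZVP//B3LYP-D3(BJ)/def2-SVP in the gas phase.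

The geometries now stay as they are, and the level of theory is exchanged. Side by side, with the saddle point and the minima on both sides kept as optimised at B3LYP-D3(BJ)/def2-SVP, the barrier in electronic energy above the separated molecules in the gas phase comes to 5.8 kcal/mol at B3LYP-D3(BJ)/def2-SVP, 16.0 kcal/mol at B3LYP/6-31G(d), 10.3 kcal/mol at M06-2X/6-311+G(d,p), 11.8 kcal/mol at ωB97X-D/6-311+G(d,p) and 13.6 kcal/mol at ωB97M-V/def2-TZVP. Against the geometry's own level, the comparisons run one by one. For the first, from B3LYP-D3(BJ)/def2-SVP to B3LYP/6-31G(d)//B3LYP-D3(BJ)/def2-SVP the barrier, counted from the separated molecules, rises by 10.2 kcal/mol; both barriers are in electronic energy in the gas phase. For the second, from B3LYP-D3(BJ)/def2-SVP to M06-2X/6-311+G(d,p)//B3LYP-D3(BJ)/def2-SVP the barrier, counted from the separated molecules, rises by 4.5 kcal/mol; both barriers are in electronic energy in the gas phase. For the third, from B3LYP-D3(BJ)/def2-SVP to ωB97X-D/6-311+G(d,p)//B3LYP-D3(BJ)/def2-SVP the barrier, counted from the separated molecules, rises by 6.0 kcal/mol; both barriers are in electronic energy in the gas phase.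

Four last cases close the survey of the barrier. In the first case, the barrier, counted from the separated molecules, moves by 0.8 kcal/mol on the way from the gas phase into a conductor-like polarizable continuum model of acetonitrile, at B3LYP-D3(BJ)/def2-SVP, in electronic energy: the two values count as about the same. In the second case, the barrier, counted from the separated molecules, moves by 0.8 kcal/mol on the way from the gas phase into the SMD (solvation model based on density) continuum model of acetonitrile, at B3LYP-D3(BJ)/def2-SVP, in electronic energy: the two values count as about the same. In the third case, the barrier, counted from the separated molecules, moves by 0.4 kcal/mol on the way from the gas phase into a conductor-like polarizable continuum model of toluene, at B3LYP-D3(BJ)/def2-SVP, in electronic energy: the two values count as about the same. In the fourth case, the barrier, counted from the separated molecules, moves by 0.2 kcal/mol on the way from the gas phase into the SMD (solvation model based on density) continuum model of toluene, at B3LYP-D3(BJ)/def2-SVP, in electronic energy: the two values count as about the same.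

The step shows a -34.7 kcal/mol reaction energy in electronic energy between the minima at the two ends of the path at B3LYP-D3(BJ)/def2-SVP in the gas phase. The path has a -38.9 kcal/mol reaction energy in electronic energy between the minima at the two ends of the path at ωB97M-V/def2-TZVP//B3LYP-D3(BJ)/def2-SVP in the gas phase.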